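How high is the barrier for this loss of carbon dioxide, and what does its transition state look like?

That is a good question to take slowly, and the best place to begin is with what the forecaster could see and what it could not. It saw the structures, the list of bonds that change, the level and the medium. It saw no number from the calculation: no energy, no distance, no bond order. Here is the step it had in front of it: `O=C(C(F)(F)F)[C:9]1=[CH:8][C@@H:1](c2ccccc2)[O:6][C:7](=O)[CH2:3]1>>O=[C:7]=[O:6].O=C(C(F)(F)F)[C:9](=[CH2:3])/[CH:8]=[CH:1]\c1ccccc1`.

Let us read the left side atom by atom. C1 carries the phenyl ring and is bonded to the ring oxygen O6. O6 is bonded to the carbonyl carbon C7, and C7 is bonded to the methylene carbon C3. C3 is bonded to C9, which carries the trifluoroacetyl group, and C9 is double-bonded to C8, which is bonded to C1. The reactant is thus a six-membered ring. On the right side, C1-O6 and C3-C7 are broken, and C7 leaves with O6 and the carbonyl oxygen as carbon dioxide. In the same step, O6-C7 rises to a double bond, C3-C9 and C8-C1 each rise to a double bond, and C9-C8 drops to a single bond. The step drawn here, read from left to right, is a retro-hetero-Diels-Alder loss of carbon dioxide from a 3,6-dihydro-2-pyranone to a diene.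

Now follow the forecaster's thinking. The forecaster reasoned that stretching C1-O6 would build up positive charge on C1. It expected the phenyl ring and the adjacent alkene to stabilise that charge. The forecaster judged that C3-C7 would have no comparable driving force until C7 was nearly free. The forecaster pictured C1-O6 as long at the transition state and C3-C7 as less stretched. The forecaster reasoned that separating charge with no solvent around it would cost energy. It expected the stabilisation at C1 to keep that cost below that of a purely homolytic cleavage. The forecaster concluded that the transition state would be central overall, since one bond would be far along and the other hardly begun.

Now we can turn to the calculation, one bond at a time. The saddle point is a true one, with a single imaginary frequency of 541i cm-1. For C3-C7, the path opens with a C3-C7 distance of 1.52 Å at the reactant end of the path and reaches a C3-C7 distance of 1.79 Å at the transition state. The forecast of 1.62 Å for C3-C7 is 0.17 Å shorter than the calculated value. Turning to C1-O6, the optimised structures have a C1-O6 distance of 1.44 Å at the reactant end of the path and a C1-O6 distance of 2.27 Å at the transition state. The forecast of 2.25 Å for C1-O6 is 0.02 Å shorter than the calculated value and counts as a hit.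

Distances are one measure, and bond orders are another. Bond orders are Wiberg bond orders in the IAO basis and charges are IAO charges, at B3LYP-D3(BJ)/def2-SVP. With that settled, how far have the two breaking bonds come? The saddle point has a C3-C7 bond order of 0.59 at the transition state and a C1-O6 bond order of 0.21. C3-C7 stands at 39% of its change in bond order, and C1-O6 stands at 77% of its change in bond order. Around the carbon chain of the diene, the same structure has a C3-C9 bond order of 1.26, a C8-C1 bond order of 1.39 and a C9-C8 bond order of 1.41. In the departing carbon dioxide there is an O6-C7 bond order of 1.53. The two breaking bonds have made 58% of their change in bond order on average. The blind forecast that the transition state would be central holds: this is a central transition state.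

What about the motion across the saddle point? Of the stretching of the two breaking bonds in the imaginary mode, C3-C7 makes up 73%. Along the whole route, along the path the bonds change in one stage, and along the path C1-O6 changes before C3-C7.

That leaves the energies, so we need to fix what they mean. Unless something else is named, an energy here is an electronic energy at ωB97M-V/def2-TZVP on geometries from B3LYP-D3(BJ)/def2-SVP in the gas phase, and a barrier is counted from the minimum at the reactant end of the path. The step as a whole comes with a reaction energy in electronic energy between the minima at the two ends of the path at ωB97M-V/def2-TZVP//B3LYP-D3(BJ)/def2-SVP in the gas phase that comes to 2.3 kcal/mol. To your question of how high, the calculation answers with a 50.5 kcal/mol barrier in electronic energy above the minimum at the reactant end of the path at ωB97M-V/def2-TZVP//B3LYP-D3(BJ)/def2-SVP in the gas phase. The blind forecast of 35.0 kcal/mol for the barrier in electronic energy above the minimum at the reactant end of the path at ωB97M-V/def2-TZVP//B3LYP-D3(BJ)/def2-SVP in the gas phase lies 15.5 kcal/mol under the calculated value.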